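`Br[C:6](=[CH2:2])[CH:3]=[O:1].C/[CH:8]=[CH:5]/Sc1ccccc1`

Let us begin with what is drawn on the board. On the left we have an aldehyde: O1 is double-bonded to C3, and C3 is joined to C6. A bromine stands on C6, and C6 also carries the methylene end C2 through a double bond. In the partner a double bond joins C5 and C8, a phenylthio group stands on C5, and a methyl group stands on C8. We write the whole step out: `Br[C:6](=[CH2:2])[CH:3]=[O:1].C/[CH:8]=[CH:5]/Sc1ccccc1>>C[C@@H:8]1[CH2:2][C:6](Br)=[CH:3][O:1][C@H:5]1Sc1ccccc1`.

The step drawn here, read from left to right, is a hetero-Diels-Alder reaction of a heterodiene with an alkene.

The group on the alkene carbon without the donor sits under the heterodiene's two inner atoms, and the donor group on the alkene points away from them.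

As drawn, two bonds form, C2-C8 and O1-C5. C3-O1 drops to a single bond, C2-C6 drops to a single bond, and C8-C5 drops to a single bond, while C6-C3 rises to a double bond. The product is a ring of six atoms that keeps its bromine on C6.

What might one say before any calculation? The forecaster reasoned that the bromine on C6 would withdraw electron density and lower the accepting orbital. The forecaster reasoned that an electron-poor carbonyl partner should pair readily with an electron-rich alkene bearing sulfur. It expected the methyl on C8 to slow bond formation slightly at that end and also to raise the alkene's donating ability. It expected the reaction to be fairly easy. The forecaster reasoned that two pi bonds would be traded for two sigma bonds, and, mistakenly, that the carbonyl pi bond would be the cheaper one to give up, when it is in fact stronger than an alkene pi bond. It expected the product to keep an enol ether conjugation and the reaction to run clearly downhill.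

So how high is the climb? Unless something else is named, an energy here is an electronic energy at ωB97M-V/def2-TZVP on geometries from B3LYP-D3(BJ)/def2-SVP in the gas phase and a barrier is counted from the separated molecules. This step's numbers are for its endo transition state. Endo and exo go by the alkene's methyl group here, and not by its thioether group. For our two molecules the calculation gives a barrier of 18.1 kcal/mol in electronic energy above the separated molecules at ωB97M-V/def2-TZVP//B3LYP-D3(BJ)/def2-SVP in the gas phase. The blind forecast of 19.0 kcal/mol for the barrier in electronic energy above the separated molecules at ωB97M-V/def2-TZVP//B3LYP-D3(BJ)/def2-SVP in the gas phase came out 0.9 kcal/mol too high, which counts as a hit.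

Now we walk through the kinds of energy, starting from that bare electronic figure. With zero-point energy included, we stand at a barrier of 20.0 kcal/mol in electronic energy with zero-point energy above the separated molecules at ωB97M-V/def2-TZVP//B3LYP-D3(BJ)/def2-SVP in the gas phase. By the enthalpy of activation we mean the enthalpy of the saddle point minus the enthalpy of the separated molecules. That quantity appears as a barrier of 19.4 kcal/mol in enthalpy above the separated molecules at ωB97M-V/def2-TZVP//B3LYP-D3(BJ)/def2-SVP in the gas phase. Going on to free energy, the harmonic treatment yields a barrier of 33.8 kcal/mol in free energy (harmonic, 1 atm) above the separated molecules at ωB97M-V/def2-TZVP//B3LYP-D3(BJ)/def2-SVP in the gas phase. Treating the low modes after Grimme, we find a barrier of 34.5 kcal/mol in free energy (low modes after Grimme, 1 atm) above the separated molecules at ωB97M-V/def2-TZVP//B3LYP-D3(BJ)/def2-SVP in the gas phase.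

The standard state is the next thing on our list. Here the harmonic treatment comes to a barrier of 31.9 kcal/mol in free energy (harmonic, 1 M) above the separated molecules at ωB97M-V/def2-TZVP//B3LYP-D3(BJ)/def2-SVP in the gas phase. With the Grimme low modes we write a barrier of 32.6 kcal/mol in free energy (low modes after Grimme, 1 M) above the separated molecules at ωB97M-V/def2-TZVP//B3LYP-D3(BJ)/def2-SVP in the gas phase.

Next we keep the geometries and change the level. One set of structures, the saddle point and the minima on both sides as optimised at B3LYP-D3(BJ)/def2-SVP, gives a barrier in electronic energy above the separated molecules in the gas phase of 8.6 kcal/mol at B3LYP-D3(BJ)/def2-SVP, 7.2 kcal/mol at PBE0-D3(BJ)/def2-SVP, 13.6 kcal/mol at ωB97X-D/def2-SVP and 18.1 kcal/mol at ωB97M-V/def2-TZVP. Starting from the level of those geometries, in electronic energy in the gas phase, the change from B3LYP-D3(BJ)/def2-SVP to PBE0-D3(BJ)/def2-SVP//B3LYP-D3(BJ)/def2-SVP lowers the barrier, counted from the separated molecules, by 1.4 kcal/mol. On the same reference, in electronic energy in the gas phase, the change from B3LYP-D3(BJ)/def2-SVP to ωB97X-D/def2-SVP//B3LYP-D3(BJ)/def2-SVP raises the barrier, counted from the separated molecules, by 5.0 kcal/mol.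

Where does the step lead? The path ends with a reaction energy that comes to -26.5 kcal/mol in electronic energy between the minima at the two ends of the path at ωB97M-V/def2-TZVP//B3LYP-D3(BJ)/def2-SVP in the gas phase. We also have a reaction energy that comes to -22.8 kcal/mol in electronic energy between the minima at the two ends of the path at B3LYP-D3(BJ)/def2-SVP in the gas phase. We note as well a reaction energy that comes to -32.3 kcal/mol in electronic energy between the separate, relaxed molecules of the two sides at ωB97M-V/def2-TZVP//B3LYP-D3(BJ)/def2-SVP in the gas phase. The blind forecast of -27.0 kcal/mol for the reaction energy in electronic energy between the separate, relaxed molecules of the two sides at ωB97M-V/def2-TZVP//B3LYP-D3(BJ)/def2-SVP in the gas phase came out 5.3 kcal/mol too high.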